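`CO[C:8]1=[C:1](C(C)=O)[C@@H:2]2CC[C@H:6]1[C:9]2=[O:5]`

Which bonds have to be made and broken, C2-C9 and C6-C9 among them, in this reaction: `CO[C:8]1=[C:1](C(C)=O)[C@@H:2]2CC[C@H:6]1[C:9]2=[O:5]>>CO[C:8]1=[CH:6]CC[CH:2]=[C:1]1C(C)=O.[C-:9]#[O+:5]`?

As drawn, from left to right, this step is a cheletropic loss of carbon monoxide from a cyclic ketone to a diene.

Let us take it slowly, starting from the left-hand side. The reactant is a bicyclic ketone. Its six-membered ring runs through C1, C2, two methylene carbons, C6 and C8. C9 is bonded to C2 and to C6, so it spans that ring as a one-carbon bridge, and it carries O5 as its carbonyl oxygen. C2 and C6 are the two bridgehead carbons; each bears one hydrogen, and each is a stereocentre as drawn. On one side of the ring, a carbon-carbon double bond joins C1 and C8. C1 bears an acetyl group and C8 a methoxy group. On the other side stand the two methylene carbons, and their bonds stay as they are.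

Now the changes. Two bonds break, C2-C9 and C6-C9, and these are the two bonds that hold C9 to the rest of the molecule. No bond forms between atoms that were apart. Four bonds change order. C9-O5 rises to a triple bond, and C9 and O5 leave as carbon monoxide, drawn with a negative formal charge on C9 and a positive one on O5. C1-C8 drops to a single bond. C2-C1 rises to a double bond, and C8-C6 rises to a double bond.

What is new in the other product is a six-membered ring with no bridge, in which C2 and C6 are doubly bonded ring carbons bearing one hydrogen each and are stereocentres no longer. The acetyl group and the methoxy group remain on C1 and C8, the inner carbons of the diene.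

The geometries come from B3LYP-D3(BJ)/def2-SVP; the barriers, electronic energies in the gas phase, count from the reactant at its lowest located minimum.

Between B3LYP/def2-SVP and B3LYP-D3(BJ)/def2-SVP this step's barrier moves by -0.6 kcal/mol: from 36.3 kcal/mol to 35.7 kcal/mol.

That move has a median of -1.1 kcal/mol in its class (378 steps computed alike) and runs from -1.8 kcal/mol to -0.6 kcal/mol in eight of ten: this step lies at the upper edge of that span.

Add the class's median to a barrier at B3LYP/def2-SVP: in eight of ten or more of these steps the sum lay within 0.7 kcal/mol of the barrier at B3LYP-D3(BJ)/def2-SVP; on a next step of the class allow for as much.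

This step's own sum, 35.2 kcal/mol, misses its barrier at B3LYP-D3(BJ)/def2-SVP by 0.5 kcal/mol: within the allowance.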